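`O=[C:9]([CH:2]=[N+:5]=[N-:6])[CH2:8]CC1CCC1>>[N:6]#[N:5].O=[C:9]=[CH:2][CH2:8]CC1CCC1`

`CN(C)C(=O)C[CH2:8][C:9](=O)[CH:2]=[N+:5]=[N-:6]>>CN(C)C(=O)C[CH2:8][CH:2]=[C:9]=O.[N:5]#[N:6]`

The two reactions shown share their class: either one, taken from left to right as drawn, is a Wolff rearrangement.

Same core in the cyclobutyl member and the dimethylcarbamoyl member: on the left-hand side one diazo ketone, on the right-hand side two molecules, dinitrogen and a ketene. On the left-hand side, C9 is the carbonyl carbon, bonded to oxygen, to the methylene carbon C8 and to C2, and C2 carries the diazo unit of N5 and N6. On the right-hand side, N5 and N6 make up a separate molecule, joined by a triple bond where the left-hand side has a double bond, and the formal charges on them are gone. For both members alike, C8-C2 forms, C8-C9 breaks and C2-N5 breaks. C9-C2 rises to a double bond, and C9 ends with two double bonds, one to C2 and one to oxygen.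

The one changed group is the end of the chain: a cyclobutyl ring in the cyclobutyl member, a dimethylcarbamoyl group, bonded through its carbonyl carbon, in the dimethylcarbamoyl member. It stands on no atom whose bonds change and next to none. On the left-hand side, one methylene carbon lies between it and C8, with C8 bonded to C9. On the right-hand side, that methylene carbon lies between it and C8, with C8 bonded to C2.

Neither kind of energy has structures of its own: structures and harmonic frequencies are those of B3LYP-D3(BJ)/def2-SVP; a reaction energy is, for both members, the difference between the separate, relaxed molecules of the two sides, left-hand side subtracted from right-hand side; the four reaction energies are computed at B3LYP-D3(BJ)/def2-SVP for the gas phase; two reaction energies within 1.0 kcal/mol of each other are too close to call; otherwise the more negative one is named as the lower; each free energy is that of ideal gases at 1 atm and 298.15 K; one molecule ends as two in both reactions: translation and rotation are gained at the cost of vibration, a gain of entropy that the free energy counts and the electronic energy does not.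

The reaction energies in electronic energy are -21.4 kcal/mol (the cyclobutyl member) and -20.5 kcal/mol (the dimethylcarbamoyl member); with a difference of 0.9 kcal/mol no lower member is named.

The cyclobutyl member's reaction energy in free energy amounts to -33.8 kcal/mol, the dimethylcarbamoyl member's to -32.6 kcal/mol: a difference of 1.2 kcal/mol, and the cyclobutyl member lies lower.

Subtracting the cyclobutyl member's reaction energy from the dimethylcarbamoyl member's gives the energy of a formal exchange: the dimethylcarbamoyl member's reaction forwards, the cyclobutyl member's backwards.

The shifts from electronic energy to free energy are -12.4 kcal/mol (the cyclobutyl member) and -12.1 kcal/mol (the dimethylcarbamoyl member): the difference goes from +0.9 kcal/mol to +1.2 kcal/mol, a change of 0.3 kcal/mol.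

From 108 reactions of this class 135 pairs were formed and counted: a reaction energy shifts by 12.5 kcal/mol in the median, a difference by 0.4 kcal/mol (sizes only); eight in ten differences change by 0.7 kcal/mol at most; of 63 pairs with a lower member in electronic energy, that member is still the lower in free energy in 48, the other one in none, and the call is too close in 15; this pair was itself counted.

In the case of one more pair from this class, take the difference as it stands in electronic energy and use that value in free energy: eight pairs out of ten stay within 0.7 kcal/mol; the ranking is kept in 48 of 63 ranked pairs; the 0.4 kcal/mol of a difference compares with 12.5 kcal/mol for a reaction energy on its own: at least double; whether the harmonic treatment is right in itself, these counts do not say.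

In this pair the difference changes by 0.3 kcal/mol, within the rule's 0.7 kcal/mol; the call is too close in electronic energy; in free energy the lower reaction energy belongs to the cyclobutyl member.

How often such an estimate holds was counted on some computed cases of the class; for further cases it may hold less often.

On the same geometries the more reliable ωB97M-V/def2-TZVP gives electronic reaction energies of -32.3 kcal/mol for the cyclobutyl member and -31.2 kcal/mol for the dimethylcarbamoyl member.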